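Seeing `c1ccc([C:4]#[N+:9][S-:8])cc1.C[Se][CH:1]=[CH2:3]>>C[Se][C@H:1]1[C:4](c2ccccc2)=[N:9][S:8][CH2:3]1`, the forecaster thought of one ring closure passing through a single transition state. As drawn, from left to right, this step is a 1,3-dipolar cycloaddition of a nitrile sulfide to an alkene. Partner A is `[S-:8][N+:9]#[C:4]c1ccccc1`, which bears C4, S8 and N9, and partner B is `[CH2:3]=[CH:1][Se]C`, which bears C1 and C3.

The structures can be read directly. In partner A, C4 carries the phenyl ring and is joined to N9, and N9 is joined to S8. In partner B, C1 carries the methylseleno group and C3 is the methylene end. The new bonds are C4-C1 and S8-C3, and C1-C3 drops to a single bond while C4-N9 drops from a triple to a double bond. The drawn product has a five-membered ring.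

The forecaster reasoned that the filled orbital of partner B would interact chiefly with the vacant orbital of partner A. It expected that interaction to favour joining C4 to the methylene end C3. For the drawn pairing of C4 with C1, the orbital match should be worse. The methylseleno group on C1 should also get in the way of the forming bond. The barrier should therefore stand above that of a well matched pair of partners. The forecaster assumed that the reactivity of partner A would keep the barrier within bounds, and that the selenium would support a charge developing at C1. It guessed a figure for the free energy barrier on those grounds.

The forecaster expected C4-C1 to be the more developed of the new bonds, with electron density pushed toward C1 (a mistaken premise, as the selenium lone pair pushes it toward C3) and C4 as the more electrophilic end. It expected S8-C3 to stay considerably longer, with sulfur soft and diffuse. The forecaster guessed a distance for each bond. The forecaster concluded that a substantially exergonic reaction with partial bonds of that extent should have a central transition state.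

On the energetic side, unless something else is named, an energy here is a free energy (low modes after Grimme, 1 M) at ωB97M-V/def2-TZVP on geometries from B3LYP-D3(BJ)/def2-SVP in the gas phase and a barrier is counted from the separated molecules. The calculation finds a barrier of 21.8 kcal/mol above the separated molecules, in free energy (low modes after Grimme, 1 M) at ωB97M-V/def2-TZVP//B3LYP-D3(BJ)/def2-SVP in the gas phase. The blind forecast of 24.5 kcal/mol for the barrier in free energy (low modes after Grimme, 1 M) above the separated molecules at ωB97M-V/def2-TZVP//B3LYP-D3(BJ)/def2-SVP in the gas phase proved 2.7 kcal/mol too high. For the step as a whole, the computed figure is a reaction energy of -37.0 kcal/mol between the separate, relaxed molecules of the two sides, in free energy (low modes after Grimme, 1 M) at ωB97M-V/def2-TZVP//B3LYP-D3(BJ)/def2-SVP in the gas phase. Of the frontier orbitals of the two partners, the gap from the HOMO of partner B to the LUMO of partner A at B3LYP-D3(BJ)/def2-SVP, 3.8 eV, is smaller than the gap from the HOMO of partner A to the LUMO of partner B at B3LYP-D3(BJ)/def2-SVP, 5.9 eV. The path runs in one stage.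

The geometry comes next. Of the two new bonds, the optimised structure has C4-C1 at 2.28 Å at the transition state, on a path that ends with C4-C1 at 1.52 Å at the product end of the path. The blind forecast of 2.25 Å for C4-C1 at the transition state proved 0.03 Å too short, which counts as a hit. On the sulfur side, the same structure has S8-C3 at 2.66 Å, on a path that ends with S8-C3 at 1.85 Å at the product end of the path. The blind forecast of 2.45 Å for S8-C3 at the transition state proved 0.21 Å too short.

Lengths leave open how the electrons are shared, and for that question the charges are IAO charges and the bond orders are of Wiberg's kind, in the IAO basis, at B3LYP-D3(BJ)/def2-SVP. Between the partners, partner A has given up 0.03 e of charge at the transition state, and partner B has taken up 0.03 e of charge at the transition state. Within partner A, the calculation places -0.11 e on S8 at the reactant end of the path and then 0.05 e on S8 at the transition state. Within partner B, the corresponding pair is -0.32 e on C3 at the reactant end of the path and then -0.26 e on C3 at the transition state.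

Next come C4-N9 with a bond order of 2.12 and C1-C3 with a bond order of 1.65. The new bonds stand with C4-C1 with a bond order of 0.28 and S8-C3 with a bond order of 0.29. As for progress, C4-C1 has covered 28% of the way to its product bond order, and S8-C3 has covered 30% of the way to its product bond order. S8-C3 and C4-C1 are about equally far along at the transition state, with a synchronicity of 0.97 at the transition state. On average the two forming bonds stand at 29% of their change in bond order at the transition state. The blind forecast that the transition state would be central does not hold: the saddle point is early.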